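How high is the barrier for this step, and how far has each bond come at the top of it?

Let us take it slowly, and begin with what a forecaster could see and what it could not. It had the drawn structures and the list of bonds that change, and it had no number from any calculation. You can stand in the same place. Here is the step as drawn: `CN(C)C(=O)[CH2:9][CH2:3][N+:4](C)(C)[O-:5]>>CN(C)C(=O)[CH:9]=[CH2:3].C[N:4](C)[OH:5]`.

The step drawn here, read from left to right, is a Cope elimination.

Read the left side atom by atom. N4 carries a formal positive charge, two methyl groups and O5, and O5 carries a formal negative charge. N4 is also bonded to C3, a methylene carbon. C3 is bonded to C9, and C9 holds H9 and the dimethylamide group. Now read the right side, where two molecules stand: `[CH2:3]=[CH:9]C(=O)N(C)C` and `C[N:4](C)[OH:5]`. Setting the two sides against each other gives the list of changes. H9-C9 breaks and H9-O5 forms. C3-N4 breaks. C9-C3 rises to a double bond. N4 and O5 stay bonded and leave as one molecule, with the former H9 now on O5.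

The forecaster reasoned that O5 would take H9 from C9 as C3-N4 broke, all in a single step. It reasoned that the dimethylamide group on C9 would make H9 more acidic. It expected that group to stabilise the negative character developing at C9 as the hydrogen moved. The forecaster concluded that this help should bring the barrier down. It reasoned that a more acidic H9 would leave the hydrogen transfer fairly advanced at the transition state. It expected C3-N4 to be considerably lengthened and yet unbroken there. The forecaster judged that two bonds breaking in concert and a stabilised incipient alkene would place the transition state roughly midway.

That was all reasoning from the drawing. Now we can lay the computed path beside it. A word on the energies comes first: unless something else is named, an energy here is a free energy (low modes after Grimme, 1 atm) at ωB97M-V/def2-TZVP on geometries from B3LYP-D3(BJ)/def2-SVP in the gas phase, and a barrier is counted from the minimum at the reactant end of the path.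

How high is the climb, then? The calculated step has a barrier in free energy (low modes after Grimme, 1 atm) above the minimum at the reactant end of the path at ωB97M-V/def2-TZVP//B3LYP-D3(BJ)/def2-SVP in the gas phase that comes to 13.5 kcal/mol. The blind forecast of 22.0 kcal/mol for the barrier in free energy (low modes after Grimme, 1 atm) above the minimum at the reactant end of the path at ωB97M-V/def2-TZVP//B3LYP-D3(BJ)/def2-SVP in the gas phase lies 8.5 kcal/mol over the calculated value. The step as a whole carries a reaction energy of 2.3 kcal/mol in free energy (low modes after Grimme, 1 atm) between the minima at the two ends of the path at ωB97M-V/def2-TZVP//B3LYP-D3(BJ)/def2-SVP in the gas phase.

Now the bonds, one at a time. Take the old bond of the hydrogen, where the calculation has H9-C9 measuring 1.11 Å at the reactant end of the path and then H9-C9 measuring 1.48 Å at the transition state. Then take its new bond to oxygen, which the computed path gives as H9-O5 measuring 0.97 Å at the product end of the path and H9-O5 measuring 1.17 Å at the transition state. The forecast of 1.25 Å for H9-O5 is 0.08 Å longer than the calculated value and counts as a hit. Next comes the bond that splits the molecule, and the optimised structures have C3-N4 measuring 1.53 Å at the reactant end of the path and C3-N4 measuring 1.69 Å at the transition state. The forecast of 2.02 Å for C3-N4 is 0.33 Å longer than the calculated value. The four atoms from H9 round to N4 define one more geometric number, an angle H9-C9-C3-N4 of -11° at the transition state.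

How far has each bond come? Lengths are one measure, and bond orders and charges are another. For those, bond orders are Wiberg bond orders in the IAO basis and charges are IAO charges, at B3LYP-D3(BJ)/def2-SVP. Look at the oxygen, which has -0.72 e on O5 at the reactant end of the path and -0.51 e on O5 at the transition state. The travelling hydrogen has 0.17 e on H9 at the reactant end of the path and 0.27 e on H9 at the transition state. Among the bonds, the calculation shows a bond order of 0.49 for H9-O5, a bond order of 0.38 for H9-C9 and a bond order of 0.71 for C3-N4. The carbon-carbon bond stands at a bond order of 1.16 for C9-C3.

The path has a single stage. Along it, along the path H9-C9 and H9-O5 change together, and along the path H9-C9 changes before C3-N4. H9-O5 has made 57% of its change in bond order at the transition state, and H9-C9 has made 60% of its change in bond order. C3-N4 has made 22% of its change in bond order. The three forming and breaking bonds have made 46% of their change in bond order on average. The blind forecast that the transition state would be central holds: the transition state is central.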